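Which alkyne carbon does the diazo carbon bond to in this cycloaddition, and what does each choice come to in energy?

Start with what the drawings give you. The diazo compound is `COC(=O)[CH:8]=[N+:3]=[N-:1]`: C8 carries one hydrogen and the ester group, and it is bound to N3, which is bound to the terminal N1. The alkyne is `CC(=O)OC[C:7]#[C:5]C`: C5 carries a methyl group, and C7 carries an acetoxymethyl group, a methylene whose oxygen belongs to an acetate.

Both ends of the diazo compound, C8 and N1, have to find an alkyne carbon, and there are two ways of pairing them. Path 2 is drawn as `COC(=O)[CH:8]=[N+:3]=[N-:1].CC(=O)OC[C:7]#[C:5]C>>COC(=O)[C@H:8]1[N:3]=[N:1][C:5](C)=[C:7]1COC(C)=O`. There C8-C7 forms and N1-C5 forms, and the methyl group ends up on the carbon bound to N1. Path 1 is drawn as `COC(=O)[CH:8]=[N+:3]=[N-:1].CC(=O)OC[C:7]#[C:5]C>>COC(=O)[C@H:8]1[N:3]=[N:1][C:7](COC(C)=O)=[C:5]1C`. There C8-C5 forms and N1-C7 forms, and the acetoxymethyl group ends up on the carbon bound to N1. In each product C8, N3, N1 and the two former alkyne carbons make a ring of five atoms, C5-C7 drops to a double bond, and C8-N3 drops to a single bond.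

What could one say from the structures alone? The forecaster reasoned that the pull of the acetoxymethyl oxygen through the methylene would leave the alkyne only weakly polarised, and that the electronic preference between the two pairings would be small. It thought that the choice would then rest on the room around the forming bonds. It reasoned that C8 would have the least room because of its ester group. The forecaster argued that path 2 would push the acetoxymethyl branch against the ester-bearing carbon, while path 1 would set the methyl-bearing C5 there. It reasoned that the carbon-carbon bond would be the more developed one at the transition state, so that a shortage of room there should cost more than one at the nitrogen-carbon bond. The forecaster expected that path 1 would have the lower barrier; it thought that the margin would be slight because neither substituent was large.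

What follows is electronic energy at ωB97M-V/def2-TZVP on geometries from B3LYP-D3(BJ)/def2-SVP in the gas phase, with each barrier counted from the separated molecules, wherever nothing else is named. The blind forecast that path 1 would have the lower barrier does not hold: the barrier in electronic energy above the separated molecules at ωB97M-V/def2-TZVP//B3LYP-D3(BJ)/def2-SVP in the gas phase on path 1, 20.1 kcal/mol, is higher than that on path 2, 17.8 kcal/mol. On the size of the gap, the blind forecast of 1.2 kcal/mol for the gap by which path 1 would lie below the other, both barriers taken in electronic energy above the separated molecules at ωB97M-V/def2-TZVP//B3LYP-D3(BJ)/def2-SVP in the gas phase, came out 3.5 kcal/mol too large. As a single figure, the barrier in electronic energy above the separated molecules at ωB97M-V/def2-TZVP//B3LYP-D3(BJ)/def2-SVP in the gas phase of path 2 lies 2.3 kcal/mol below that of path 1, and path 2 is favoured over path 1, of the paths computed.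

What do the two transition states look like? In each, the reacting atoms form a ring of five atoms, and each is s-trans, with the oxygen of the carbonyl group on C8 on the side of its bond to C8 away from the double bond C8-N3. Bond orders are Wiberg bond orders in the IAO basis and charges are IAO charges, at B3LYP-D3(BJ)/def2-SVP.

How far have the new bonds come? C8-C7 stands at 29% of its change in bond order at the transition state of path 2, and N1-C5 stands at 27% of its change in bond order. C8-C7 and N1-C5 are about equally far along at the transition state of path 2. On the other path, C8-C5 stands at 31% of its change in bond order at the transition state of path 1, and N1-C7 stands at 28% of its change in bond order. The transition state is early in both paths.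

Now look at the charges. At the diazo end of the ring, the two paths are about the same in the charge on C8 and the charge on N1, all at the transition state. The alkyne carbons carry -0.03 e on C5 at the transition state of path 1 and -0.09 e on C7. On path 2 those two atoms carry -0.10 e on C7 at the transition state of path 2 and -0.04 e on C5.

Beyond the transition states lie the two products, and for them the reaction energy in electronic energy between the separate, relaxed molecules of the two sides at ωB97M-V/def2-TZVP//B3LYP-D3(BJ)/def2-SVP in the gas phase on path 2, -51.9 kcal/mol, is lower than that on path 1, -50.6 kcal/mol. One further comparison of the two barriers remains: the barrier in electronic energy above the separated molecules at B3LYP-D3(BJ)/def2-SVP in the gas phase on path 1, 14.7 kcal/mol, is higher than that on path 2, 12.5 kcal/mol.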